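Student: In `C[CH:1]=[N+:8]=[N-:7].CC(=O)O[CH:4]=[C:5](C)C>>CC(=O)O[C@@H:4]1[N:7]=[N:8][C@H:1](C)[C:5]1(C)C`, which bonds have to be made and broken, and what becomes of each molecule?

Tutor: The bonds to be made are C1-C5 and N7-C4, and the double bonds C1-N8 and C5-C4 each have to give up one bond. As drawn, from left to right, this step is a 1,3-dipolar cycloaddition of a diazo compound to an alkene. On the left stands `C[CH:1]=[N+:8]=[N-:7]`, diazoethane: C1 carries a methyl group and one hydrogen and is double-bonded to N8, which bears the positive formal charge, and N8 is double-bonded to the terminal N7, which bears the negative one. Its partner `CC(=O)O[CH:4]=[C:5](C)C` is an enol acetate: C4 carries one hydrogen and the oxygen of the acetoxy group, and C5 carries two methyl groups. On the right stands one molecule, `CC(=O)O[C@@H:4]1[N:7]=[N:8][C@H:1](C)[C:5]1(C)C`, a ring of five atoms in the order C1, N8, N7, C4, C5. N7 and N8 carry no formal charge there. C4 bears the acetoxy oxygen, one hydrogen, N7 and C5; C1 bears its methyl group, one hydrogen, N8 and C5; C5 bears its two methyl groups between C1 and C4. C1 and C4 are stereocentres, each drawn with a defined configuration.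

Both levels are run on one set of geometries, from B3LYP-D3(BJ)/def2-SVP; the comparison is of electronic energies in the gas phase; by reaction energy is meant the difference between the separate, relaxed molecules of the two sides. At M06-2X/def2-TZVP this step's reaction energy is -35.3 kcal/mol; at ωB97M-V/def2-TZVP it is -40.1 kcal/mol; the shift is -4.8 kcal/mol. Among the 719 steps counted for this class, the shift has a median of -4.3 kcal/mol, eight of ten from -4.9 kcal/mol to -3.6 kcal/mol; this step, one of those counted, lies inside that span. With a further step of this class in hand, take 4.3 kcal/mol off the value at M06-2X/def2-TZVP, and the result estimates that step's reaction energy at ωB97M-V/def2-TZVP; 0.7 kcal/mol is the margin (how far that span reaches from its median); what the margin covers is the shift's spread among the counted steps, not the error of either level. This step by the rule: -35.3 kcal/mol less 4.3 kcal/mol comes to -39.6 kcal/mol; the calculation at ωB97M-V/def2-TZVP has -40.1 kcal/mol; the two values lie 0.5 kcal/mol apart, inside the margin.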